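Let us put the reactant on the board, `CO[Si](OC)(OC)[C:6](=[CH2:5])/[CH:8]=[CH:4]\[CH3:7]`, and read off what sits where. C6 carries the trimethoxysilyl group, a double bond out to the methylene end C5, and a single bond to C8. C8 is doubly bonded to C4, and C4 carries the methyl carbon C7, which holds the hydrogen H7. The silicon has three methoxy groups and no drawn bond to it changes, so its place in the step is that of a substituent on C6.

Now the product, `CO[Si](OC)(OC)/[C:6]([CH3:5])=[CH:8]/[CH:4]=[CH2:7]`. H7 has moved from one end of the five-carbon chain to the other. H7-C7 breaks and H7-C5 forms. The drawn double bonds shift along the chain as well: C7-C4 rises to a double bond, C4-C8 drops to a single bond, C8-C6 rises to a double bond, and C6-C5 drops to a single bond. C5 ends as a methyl group on the carbon that bears silicon, and C7 ends as a terminal methylene.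

What do we want to know? Where along the path does the transition state lie? How does the hydrogen divide itself between C7 and C5 on the way across? How high is the barrier?

We need two conventions on the board. For the bonding, the bond orders are of Wiberg's kind, in the IAO basis and the charges are IAO charges. For the energies, barriers are counted from the minimum at the reactant end of the path; unless something else is named they are given in electronic energy, in the gas phase, at B3LYP-D3(BJ)/def2-SVP.

We walk in from the reactant end and keep our eyes on H7 and its two carbon partners. In the calculation, 2% into the stretch of the path in which the bonds change, the electronic energy at B3LYP-D3(BJ)/def2-SVP in the gas phase stands at 11.9 kcal/mol above the minimum at the reactant end of the path; H7-C5 is 2.04 Å long (bond order 0.05), H7-C7 is 1.11 Å long (0.90).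

The next thing to ask is how the path is built between its two ends, and here the path runs in one stage. As for the top, the transition state comes at 51% of the stretch of the path in which the bonds change, and judged by how far the bond changes have come, the transition state is central. For the hydrogen itself, at the transition state, H7-C7 and H7-C5 are about equally far along.

We look at the product side of the top, again at the two distances from H7 and the two bond orders that go with them. The computed path shows that 73% into the stretch of the path in which the bonds change, the electronic energy at B3LYP-D3(BJ)/def2-SVP in the gas phase stands at 21.4 kcal/mol above the minimum at the reactant end of the path; H7-C5 is 1.15 Å long (bond order 0.80), H7-C7 is 1.76 Å long (0.14).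

That leaves the height of the step. The path's own top gives a barrier in electronic energy above the minimum at the reactant end of the path at B3LYP-D3(BJ)/def2-SVP in the gas phase that comes to 30.9 kcal/mol. A single-point energy on the same geometries yields a barrier in electronic energy above the minimum at the reactant end of the path at ωB97M-V/def2-TZVP//B3LYP-D3(BJ)/def2-SVP in the gas phase that comes to 35.4 kcal/mol.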